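`CC/[CH:8]=[CH:2]/[CH:4]=[CH:5]/CCC[CH:9]=[CH2:6]`

A: An ethyl group sits on C8, and a tether of three methylene carbons joins C5 to C9, which carries the terminal methylene C6: `CC/[CH:8]=[CH:2]/[CH:4]=[CH:5]/CCC[CH:9]=[CH2:6]>>CC[C@H:8]1[CH2:6][C@@H:9]2CCC[C@H:5]2[CH:4]=[CH:2]1`.

B: Which bonds change?

A: C5-C9 forms and C8-C6 forms. C4-C2 rises to a double bond, C5-C4 drops to a single bond, C2-C8 drops to a single bond and C9-C6 drops to a single bond.

A: The step drawn here, read from left to right, is an intramolecular Diels-Alder reaction.

B: And what does the product look like?

A: It has a six-membered ring fused to a five-membered ring, with the ethyl group on the six-membered ring. The path here has a trans ring fusion at its saddle point.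

B: What would one expect of the barrier from the structures alone?

A: The forecaster reasoned that neither partner carried an activating group. It expected no help from polarization. The forecaster thought that the tether would hold the reacting ends near each other and would also twist the diene at some cost. It reasoned that the trans arrangement would keep the ethyl group away from the tether.

B: And the energy of the whole step?

A: The forecaster argued that exchanging two pi bonds for two sigma bonds should make the step run downhill. It expected the new five-membered ring and the trans fusion to give part of that back.

B: So what does the saddle point cost?

A: The setting, unless another is named: electronic energy, ωB97M-V/def2-TZVP//B3LYP-D3(BJ)/def2-SVP, the gas phase, with a barrier measured from the reactant at its lowest located minimum. The calculation gives a 28.6 kcal/mol barrier in electronic energy above the reactant at its lowest located minimum at ωB97M-V/def2-TZVP//B3LYP-D3(BJ)/def2-SVP in the gas phase. On the barrier, the blind forecast of 27.0 kcal/mol for the barrier in electronic energy above the reactant at its lowest located minimum at ωB97M-V/def2-TZVP//B3LYP-D3(BJ)/def2-SVP in the gas phase came out 1.6 kcal/mol too low, which counts as a hit.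

B: How does that figure depend on the level?

A: Level after level on the same structures (the saddle point and the minima on both sides, from B3LYP-D3(BJ)/def2-SVP), the barrier in electronic energy above the reactant at its lowest located minimum in the gas phase reads 24.1 kcal/mol at B3LYP-D3(BJ)/def2-SVP, 24.0 kcal/mol at B3LYP-D3(BJ)/6-31G(d), 21.6 kcal/mol at PBE0-D3(BJ)/def2-SVP and 28.6 kcal/mol at ωB97M-V/def2-TZVP.

B: Set against the geometry's own level?

A: With B3LYP-D3(BJ)/def2-SVP as the reference, B3LYP-D3(BJ)/6-31G(d)//B3LYP-D3(BJ)/def2-SVP moves the barrier, counted from the reactant at its lowest located minimum, by no more than 0.1 kcal/mol, in electronic energy in the gas phase: the two values count as about the same. Next to that, with B3LYP-D3(BJ)/def2-SVP as the reference, PBE0-D3(BJ)/def2-SVP//B3LYP-D3(BJ)/def2-SVP gives a barrier, counted from the reactant at its lowest located minimum, that is 2.5 kcal/mol lower, in electronic energy in the gas phase.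

B: And a continuum solvent?

A: Going from the gas phase to a conductor-like polarizable continuum model of acetonitrile at B3LYP-D3(BJ)/def2-SVP, in electronic energy, moves the barrier, counted from the reactant at its lowest located minimum, by 0.7 kcal/mol: the two values count as about the same. Beside it, going from the gas phase to the SMD (solvation model based on density) continuum model of acetonitrile at B3LYP-D3(BJ)/def2-SVP, in electronic energy, moves the barrier, counted from the reactant at its lowest located minimum, by 0.7 kcal/mol: the two values count as about the same.

B: The other solvent?

A: Going from the gas phase to a conductor-like polarizable continuum model of toluene at B3LYP-D3(BJ)/def2-SVP, in electronic energy, moves the barrier, counted from the reactant at its lowest located minimum, by 0.4 kcal/mol: the two values count as about the same. Beside it again, going from the gas phase to the SMD (solvation model based on density) continuum model of toluene at B3LYP-D3(BJ)/def2-SVP, in electronic energy, moves the barrier, counted from the reactant at its lowest located minimum, by 0.6 kcal/mol: the two values count as about the same.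

B: Where does the step lead?

A: The path ends with a reaction energy of -33.5 kcal/mol in electronic energy between the minima at the two ends of the path at ωB97M-V/def2-TZVP//B3LYP-D3(BJ)/def2-SVP in the gas phase. A second figure is a reaction energy of -29.3 kcal/mol in electronic energy between the minima at the two ends of the path at B3LYP-D3(BJ)/def2-SVP in the gas phase.

B: Is there one more?

A: The calculation also has a reaction energy of -33.2 kcal/mol in electronic energy between the reactant and the product, each at its lowest located minimum at ωB97M-V/def2-TZVP//B3LYP-D3(BJ)/def2-SVP in the gas phase. The blind forecast of -34.0 kcal/mol for the reaction energy in electronic energy between the reactant and the product, each at its lowest located minimum at ωB97M-V/def2-TZVP//B3LYP-D3(BJ)/def2-SVP in the gas phase came out 0.8 kcal/mol too low, which counts as a hit.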